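`C[CH:2]=[C:8]=O.CC(C)[CH:6]=[C:9]=O`

Which bonds does it take to turn these two ketenes into one ring, and what is the step worth?

A methyl group sits on C2 and an isopropyl group sits on C6 in the step as drawn, `C[CH:2]=[C:8]=O.CC(C)[CH:6]=[C:9]=O>>CC(C)[C@@H:6]1[C:8](=O)[C@@H:2](C)[C:9]1=O`.

As drawn, from left to right, this step is a [2+2] cycloaddition of two ketenes to a cyclobutane-1,3-dione.

On the left stand two separate molecules, methylketene and isopropylketene. In methylketene, C2 is doubly bonded to C8, and C8 carries a doubly bonded oxygen. In isopropylketene, C6 is doubly bonded to C9, and C9 carries a doubly bonded oxygen. On the right stands a single molecule, built on a four-membered ring of carbon atoms in the sequence C6, C8, C2, C9. Two bonds are new, and each of them links one ketene to the other. C2-C9 forms between the methyl-bearing carbon of methylketene and the carbonyl carbon of isopropylketene. C8-C6 forms between the carbonyl carbon of methylketene and the isopropyl-bearing carbon of isopropylketene. C2-C8 drops to a single bond, and C6-C9 drops to a single bond. No bond links C2 to C6, and none links C8 to C9. C2 and C6 are drawn as stereocentres on the product side, and neither has a configuration on the reactant side.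

Both reaction energies are taken between the separate, relaxed molecules of the two sides, the reactant side's energy being taken off the product side's; energies, geometries and harmonic frequencies alike come from B3LYP-D3(BJ)/def2-SVP, gas phase; in this class two molecules become one; each species counts as an ideal gas at 1 atm, 298.15 K.

This step's reaction energy: -31.0 kcal/mol in electronic energy, -14.2 kcal/mol in free energy; the correction is +16.8 kcal/mol.

+14.1 kcal/mol is the entropy term by itself: two freely moving molecules have become one, which trades translation and rotation for vibration; zero-point energy and thermal enthalpy make up the other +2.7 kcal/mol of the correction.

Over 22,021 computed steps of every class in which two molecules become one (up to 28 non-hydrogen atoms), around a median of +18.1 kcal/mol, four in five of the corrections lie from +16.1 kcal/mol to +19.7 kcal/mol; a step of an unknown class can go by this: add 18.1 kcal/mol to its electronic reaction energy, give or take 2.0 kcal/mol. The margin is too narrow for some kinds of joining, though, whose correction is only about 15 kcal/mol.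

For the 52 steps counted in this class alone the correction has a median of +16.6 kcal/mol and spans +15.8 kcal/mol to +17.3 kcal/mol in four cases of five; this step lies inside that range.

The finer rule puts the reaction energy in free energy of a further step of the class at its electronic reaction energy plus 16.6 kcal/mol, margin 0.8 kcal/mol, as far as that range reaches from the median; it is the correction's spread that the margin measures: how accurate the reaction energy is at this level is another matter.

For this step the coarser estimate is -12.9 kcal/mol, the computed value -14.2 kcal/mol: 1.3 kcal/mol away, inside the coarser rule's margin of 2.0 kcal/mol.

The class's rule, worked likewise: -31.0 kcal/mol plus 16.6 kcal/mol gives -14.4 kcal/mol, 0.2 kcal/mol from the computed -14.2 kcal/mol, inside the class's margin of 0.8 kcal/mol; here the class's rule comes nearer.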